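`C[C:5](=[O:4])[C:3](c1cccnc1)=[C:1]=[O:10].C[C:6]#[CH:7]>>C[c:5]1[o:4][c:6](C)[cH:7][c:1](=[O:10])[c:3]1-c1cccnc1`

`COC[C:3](=[C:1]=[O:10])[C:5](C)=[O:4].C[C:6]#[CH:7]>>COC[c:3]1[c:1](=[O:10])[cH:7][c:6](C)[o:4][c:5]1C`

The two reactions shown share their class: either one, taken from left to right as drawn, is a [4+2] cycloaddition of an alpha-oxoketene with an alkyne to a 4H-pyran-4-one.

Common to the 3-pyridyl member and the methoxymethyl member is the alkyne on the left-hand side, in which C6, carrying a methyl group, is triply bonded to C7, carrying a hydrogen. Common as well is the frame of the alpha-oxoketene beside it: C3 is doubly bonded to C1, C1 is doubly bonded to O10, and C3 is singly bonded to C5, the carbonyl carbon of an acetyl group with O4 as its oxygen. The right-hand side of each reaction is one molecule, built on a six-membered ring with one oxygen in it. That ring runs from O4 through C5, C3, C1, C7 and C6 and closes on O4, and O10 stands on C1 as a carbonyl oxygen outside the ring.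

The right-hand side has two bonds that the left-hand side lacks: O4-C6 and C1-C7, each a new bond. No connection between two atoms is gone. Of the bonds that keep their atoms, O4-C5 drops to a single bond, C3-C1 drops to a single bond, C6-C7 drops to a double bond, and C5-C3 rises to a double bond.

The one group that is changed stands on C3: a pyridine ring joined through its ring carbon in the 3-pyridyl member, and a methoxymethyl group joined through its methylene carbon in the methoxymethyl member. On both sides of each reaction it sits on that atom, whose own bonds to C1 and C5 change. C3 is no end of a new bond; C1, next to it, is one.

Lower means further towards the negative; at 1.0 kcal/mol or less apart, two reaction energies are too close to call; the four numbers rest on the structures optimised in the gas phase; a reaction energy is, for both members, the difference between the separate, relaxed molecules of the two sides, left-hand side subtracted from right-hand side; what is compared throughout is the electronic reaction energy at B3LYP-D3(BJ)/def2-SVP.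

In the gas phase the 3-pyridyl member shows a reaction energy of -65.7 kcal/mol, the methoxymethyl member one of -64.9 kcal/mol; neither is named as the lower, since 0.8 kcal/mol is too close to call.

The 3-pyridyl member has a reaction energy of -65.2 kcal/mol in a conductor-like polarizable continuum model of toluene, the methoxymethyl member one of -64.1 kcal/mol; the difference comes to 1.1 kcal/mol, and the lower value belongs to the 3-pyridyl member.

The difference, the methoxymethyl member's reaction energy less the 3-pyridyl member's, is what a formal exchange would cost or give: the methoxymethyl member's reaction forwards together with the 3-pyridyl member's backwards.

On going from the gas phase to the conductor-like model of toluene the reaction energy of the 3-pyridyl member shifts by +0.5 kcal/mol, the one of the methoxymethyl member by +0.8 kcal/mol; the difference reads +0.8 kcal/mol in the gas phase and +1.1 kcal/mol in the conductor-like model of toluene and so changes by 0.3 kcal/mol.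

For this class the count runs over 333 pairs, which draw on 229 reactions: this change of medium shifts a reaction energy by 0.6 kcal/mol and the difference within a pair by 0.2 kcal/mol, median sizes; in eight pairs out of ten the difference changes by at most 0.5 kcal/mol; for the 217 pairs that can be ranked in the gas phase, the ranking in the conductor-like model of toluene is the same in 207, reversed in none and too close to call in 10; this pair was itself counted.

For a pair of the class that was not counted, estimate the difference in the conductor-like model of toluene by the one in the gas phase; eight times out of ten the two lie within 0.5 kcal/mol; in 207 of the 217 ranked pairs the lower member stays the same; for a single reaction energy the median shift is 0.6 kcal/mol, two times the difference's 0.2 kcal/mol or more; agreement between the two settings is counted; the accuracy of the continuum model is a separate matter.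

In this pair the difference changes by 0.3 kcal/mol, within the rule's 0.5 kcal/mol; in the gas phase no lower member can be named, while in the conductor-like model of toluene the 3-pyridyl member lies lower.

How often such an estimate holds was counted on some computed cases of the class; for further cases it may hold less often.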